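`C[C:5]1=[CH:6]CC[CH:8]=[CH:4]1.COC(=O)[C:1]#[C:9]C`

C6-C1 and C8-C9 are the two bonds to make in `C[C:5]1=[CH:6]CC[CH:8]=[CH:4]1.COC(=O)[C:1]#[C:9]C>>COC(=O)[C:1]1=[C:9](C)[C@@H:8]2CC[C@H:6]1[C:5](C)=[CH:4]2`. The step drawn here, read from left to right, is a Diels-Alder reaction with an alkyne as the dienophile. Turning an acyl group about its bond to the alkyne carbon can give more than one saddle point, and only one of them is given here, so its barrier is not shown to be the lowest; in a check of twelve reactions of ester and ketone alkynes (b3lyp-d3bj with def2-svp, three starts each, one group turned) two or three were found, the next about as high as the lowest on ten. The diene `C[C:5]1=[CH:6]CC[CH:8]=[CH:4]1` is a six-membered ring whose double bonds C6-C5 and C4-C8 are joined by the single bond C5-C4. Its end carbons, C6 and C8, each bear one hydrogen, and two methylene groups of the ring link them. C5 carries a methyl group and C4 carries one hydrogen. The alkyne `C[C:9]#[C:1]C(=O)OC` holds the triple bond C1-C9, with the methyl ester group on C1 and a methyl group on C9. As drawn, C6 pairs with the ester-bearing C1 and C8 pairs with the methyl-bearing C9. C6-C5 and C4-C8 each drop to a single bond, C5-C4 rises to a double bond, and C1-C9 drops from a triple to a double bond. At the saddle point the reacting atoms form a ring of six atoms. The product `COC(=O)[C:1]1=[C:9](C)[C@H:8]2[CH:4]=[C:5](C)[C@@H:6]1CC2` is bicyclic, and its new ring runs through C6, C1, C9, C8, C4 and C5, with C6 and C8 as bridgeheads. Both barriers count from the separated molecules, at B3LYP-D3(BJ)/def2-SVP in the gas phase, with geometries and harmonic frequencies of that level; in this class two molecules meet at the saddle point. At absolute zero the vibrations still hold energy, the zero-point energy; its change up to the saddle point corrects the electronic barrier. This step's barrier: 14.3 kcal/mol in electronic energy, 15.6 kcal/mol with zero-point energy; the correction is +1.3 kcal/mol. The corrections of 377 counted steps of the class have a median of +1.1 kcal/mol; four fifths lie from +0.8 kcal/mol to +1.5 kcal/mol; the step told here lies inside that range. Adding 1.1 kcal/mol to the electronic barrier of each of these steps gave the one with zero-point energy to within 0.4 kcal/mol in at least four cases in five: the margin to keep. Tried on this step: 14.3 kcal/mol and 1.1 kcal/mol add up to 15.4 kcal/mol; the calculation gives 15.6 kcal/mol: 0.2 kcal/mol off, inside the margin.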